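`[CH:9]#[N+:4][O-:1].COC(=O)[C:2]1=[CH:8]CCCC1=O>>COC(=O)[C@@:2]12C(=O)CCC[C@@H:8]1[CH:9]=[N:4][O:1]2`

`[CH:9]#[N+:4][O-:1].O=C1CCC[CH:8]=[C:2]1Cl>>O=C1CCC[C@@H:8]2[CH:9]=[N:4][O:1][C@:2]12Cl`

Read from left to right, both reactions drawn here are of one class: each is a 1,3-dipolar cycloaddition of a nitrile oxide to an alkene.

In both reactions the dipole is the same small molecule, the parent nitrile oxide, a chain of C9, N4 and O1 with one hydrogen on C9. The alkene partner in both is a cyclohexenone, whose ring double bond is C8-C2. The ketone carbon of that six-membered ring is bonded to C2, and three methylene groups link it round to C8, which bears one hydrogen. In the methoxycarbonyl member and the chloro member alike, two bonds form: C9-C8 and O1-C2. No bond breaks outright; C8-C2 drops to a single bond, and C9-N4, triple in the nitrile oxide, is double in the product. The one group that is changed sits on C2, an atom that gains a bond: the methoxycarbonyl member has a methyl ester group there, attached through its carbonyl carbon, and the chloro member has a chlorine atom. Each product is a bicycle, a five-membered isoxazoline ring of O1, N4, C9, C8 and C2 fused along C8-C2 to the six-membered ketone ring. In it, C2 is a quaternary carbon bonded to O1, C8, the ketone carbon and the changed group.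

The geometries come from B3LYP-D3(BJ)/def2-SVP for both levels; a barrier means, for both members, the height above the separated molecules; a gap is called only where it is larger than 1.0 kcal/mol; all barriers here are electronic energies in the gas phase.

At M06-2X/def2-TZVP, the methoxycarbonyl member has a barrier of 15.7 kcal/mol and the chloro member one of 16.9 kcal/mol; the methoxycarbonyl member's is the lower by 1.2 kcal/mol.

The methoxycarbonyl member comes to a barrier of 13.4 kcal/mol at ωB97M-V/def2-TZVP, the chloro member to one of 14.7 kcal/mol: the methoxycarbonyl member has the lower one, by 1.3 kcal/mol.

With the change of level the methoxycarbonyl member's barrier moves by -2.3 kcal/mol and the chloro member's by -2.2 kcal/mol; taken as the chloro member's barrier less the methoxycarbonyl member's, the gap is +1.2 kcal/mol at M06-2X/def2-TZVP and +1.3 kcal/mol at ωB97M-V/def2-TZVP, a move of 0.1 kcal/mol.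

Over 865 counted pairs, made of 961 reactions of this class, a single barrier moves by a median of 3.1 kcal/mol, the gap of a pair by a median of 0.2 kcal/mol, signs left aside; eight of ten gaps keep within 0.6 kcal/mol; where the gap is called at M06-2X/def2-TZVP, in 479 pairs, the order holds at ωB97M-V/def2-TZVP in 462, turns in none and is too close to call in 17; the count holds this pair too.

Turning to a further pair of the class, the gap at ωB97M-V/def2-TZVP is estimated as the gap at M06-2X/def2-TZVP, plus or minus 0.6 kcal/mol in eight cases of ten; against a gap's 0.2 kcal/mol, a barrier's own median move is 3.1 kcal/mol: twice as much or more; how true either level is lies outside these numbers.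

With 0.1 kcal/mol, the move of this pair's gap lies within the 0.6 kcal/mol that eight of ten keep; the order of the two holds, with the methoxycarbonyl member the lower at M06-2X/def2-TZVP as at ωB97M-V/def2-TZVP.

How often such an estimate holds was counted on some computed cases of the class; for further cases it may hold less often.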